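`[CH:2]#[N+:8][NH-:3].CC(C)C[CH:9]=[CH2:7]`

Look at the ring of atoms in which the bonds change, and keep it in your head for the rest of this case. It has five members: C2, N8 and N3 come from one molecule, C7 and C9 from the other. The three-atom partner is `[CH:2]#[N+:8][NH-:3]`, with a formal positive charge on N8 and a formal negative charge on N3. The two-atom partner is the alkene `CC(C)C[CH:9]=[CH2:7]`, where C7 is the methylene end and C9 carries the isobutyl chain. The whole change is `[CH:2]#[N+:8][NH-:3].CC(C)C[CH:9]=[CH2:7]>>CC(C)C[C@H:9]1[NH:3][N:8]=[CH:2][CH2:7]1`.

What has to happen? Read it off the drawing. C2-C7 forms. N3-C9 forms. These are the two new bonds, and with them the ring closes to give `CC(C)C[C@@H:9]1[CH2:7][CH:2]=[N:8][NH:3]1`. Inside the alkene, C7-C9 drops to a single bond. In the other partner the triple bond drawn for C2-N8 becomes a double bond in the product. C9 ends up as a stereocentre, holding N3, C7, the side chain and a hydrogen.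

So you have questions to carry along the path. How many stages does the path have? Where on it does the transition state lie? How long are the two new bonds there, and how high is the energy? And where does each new bond reach the midpoint of its change?

Two conventions, so that you know what each value means. For the bonds, by bond order is meant the Wiberg bond order in the IAO basis, by charge the IAO charge. For the energies, energies are given in electronic energy at B3LYP-D3(BJ)/def2-SVP in the gas phase, unless something else is named, and a barrier is counted from the complex of the two partners.

Start with the overall shape: the path has a single stage. Now, where is the top? In the calculation, the transition state comes at 33% of the stretch of the path in which the bonds change, and judged by how far the bond changes have come, the transition state is early.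

Go to that point and look at the two gaps that are to be closed, one at the carbon end of the three-atom partner and one at its nitrogen end. The computed path says that 33% into the stretch of the path in which the bonds change, the electronic energy at B3LYP-D3(BJ)/def2-SVP in the gas phase stands at 10.2 kcal/mol above the complex of the two partners; C2-C7 is 2.29 Å long (bond order 0.28), N3-C9 is 2.46 Å long (0.21). How high is that as a barrier? The optimised saddle point gives a 10.2 kcal/mol barrier in electronic energy above the complex of the two partners at B3LYP-D3(BJ)/def2-SVP in the gas phase. Beside it stands a second value on the same geometry, a 12.3 kcal/mol barrier in electronic energy above the complex of the two partners at ωB97M-V/def2-TZVP//B3LYP-D3(BJ)/def2-SVP in the gas phase.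

What about the midpoints of the two new bonds? Along the path, C2-C7 reaches half of its change at 48% of the stretch of the path in which the bonds change, and N3-C9 reaches half of its change at 56% of that stretch.

Now move on to the product end and ask the same things again. How long are the two new bonds, what are their bond orders, and where does the energy stand? Near the end of the stretch, 97% into the stretch of the path in which the bonds change, the electronic energy at B3LYP-D3(BJ)/def2-SVP in the gas phase stands at 41.5 kcal/mol below the complex of the two partners; C2-C7 is 1.54 Å long (bond order 0.99), N3-C9 is 1.75 Å long (0.87).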